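`COC(=O)c1ccc([C:3]2=[CH:2][O:9][C:5]2(C)C)cc1>>COC(=O)c1ccc([C:3]([CH:2]=[O:9])=[C:5](C)C)cc1`

`CC(=O)OC[C:3]1=[CH:2][O:9][C:5]1(C)C>>CC(=O)OC[C:3]([CH:2]=[O:9])=[C:5](C)C`

As drawn, from left to right, either reaction is a four-electron ring opening of a 2H-oxete.

The single change between the two structures is the group on C3: the 4-(methoxycarbonyl)phenyl member carries a benzene ring there, and the acetoxymethyl member carries a methylene bonded to the oxygen of an acetate. In the benzene ring of the 4-(methoxycarbonyl)phenyl member, the methyl ester stands para to the bond to C3. The rest of the two molecules is drawn alike.

Each reactant has a four-membered ring of three carbons and one oxygen, with one double bond in it. Going round the ring: C3 is double-bonded to C2, C2 carries a hydrogen and is bonded to O9, O9 is bonded to C5, and C5, with two methyl groups on it, is bonded to C3.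

In both reactions O9-C5 breaks, and that opens the ring. It is the one bond that breaks, and no new bond forms between atoms that were apart. C2-C3 drops to a single bond, O9-C2 rises to a double bond, and C3-C5 rises to a double bond.

The varied group is bonded directly to C3, which makes it a substituent on a reacting atom. C3 also stands next to C5, the carbon that loses O9.

The products are ring-opened aldehydes: C2, with its hydrogen, is the aldehyde carbon, attached to C3, and C3 carries the varied group and the alkene link to the dimethyl-substituted C5.

A gap is called only where it is larger than 1.0 kcal/mol; each structure is the one optimised at B3LYP-D3(BJ)/def2-SVP, whatever the level of its energy; the kind of energy and the medium stay the same throughout: electronic energy, in the gas phase; the zero of both barriers is the reactant at its lowest located minimum.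

At B3LYP-D3(BJ)/def2-SVP, the 4-(methoxycarbonyl)phenyl member has a barrier of 24.0 kcal/mol and the acetoxymethyl member one of 22.2 kcal/mol; between the two lies a gap of 1.8 kcal/mol, the acetoxymethyl member being the lower.

The barriers at B3LYP-D3(BJ)/def2-TZVP are 22.2 kcal/mol for the 4-(methoxycarbonyl)phenyl member and 20.3 kcal/mol for the acetoxymethyl member: the acetoxymethyl member has the lower barrier, by 1.9 kcal/mol.

From B3LYP-D3(BJ)/def2-SVP to B3LYP-D3(BJ)/def2-TZVP the 4-(methoxycarbonyl)phenyl member's barrier moves by -1.8 kcal/mol and the acetoxymethyl member's by -1.9 kcal/mol; the acetoxymethyl member's barrier less the 4-(methoxycarbonyl)phenyl member's makes a gap of -1.8 kcal/mol before the change and of -1.9 kcal/mol after, a move of 0.1 kcal/mol.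

Across 368 counted pairs of 264 reactions in this class, 1.8 kcal/mol is the median size of a barrier's move and 0.3 kcal/mol that of a gap's; eight of ten gaps move by 0.6 kcal/mol or less; where the gap is called at B3LYP-D3(BJ)/def2-SVP, in 296 pairs, the order holds at B3LYP-D3(BJ)/def2-TZVP in 291, turns in none and is too close to call in 5; the count takes in this pair too.

Where a further pair of the class comes in, the gap at B3LYP-D3(BJ)/def2-TZVP is usually found within 0.6 kcal/mol of the gap at B3LYP-D3(BJ)/def2-SVP; the barriers themselves move at least twice as far: 1.8 kcal/mol in the median against 0.3 kcal/mol; these numbers are on the change of level alone, not on how true either level is.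

Here the gap moves by 0.1 kcal/mol, which is within the allowance of 0.6 kcal/mol; the order of the two holds, with the acetoxymethyl member the lower at B3LYP-D3(BJ)/def2-SVP as at B3LYP-D3(BJ)/def2-TZVP.

How often such an estimate holds was counted on some computed cases of the class; for further cases it may hold less often.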